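Here is the step on the board: `CC[C:1](COC/[CH:4]=[CH:5]/[CH:3]=[CH2:2])=[CH2:8]>>CC[C@:1]12COC[C@@H:4]1[CH:5]=[CH:3][CH2:2][CH2:8]2`. What sits on the reacting atoms? C1 carries an ethyl group and is drawn double to C8, a methylene end. C1 also carries a chain of carbon, oxygen and carbon that runs to C4. C4 is one end of a run of four carbons, C4, C5, C3 and C2, and C2 is a second methylene end. Which bonds change? C2-C8 forms, and C4-C1 forms. C3-C5 rises to a double bond, while C2-C3, C5-C4 and C8-C1 each drop to a single bond. The product has a ring of six carbons fused to a ring of five atoms that holds the oxygen. The saddle point on this path has a trans ring fusion.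

The step drawn here, read from left to right, is an intramolecular Diels-Alder reaction.

What would you expect from the structures alone? The forecaster reasoned that C8-C1 was an unactivated double bond. It reasoned that forming C4-C1 would create a quaternary carbon and raise the cost. The forecaster argued that the short tether and the trans approach would add a further twist. For the reaction energy, you would expect a large release from turning two pi bonds into two sigma bonds. The forecaster thought that the fused rings, the quaternary carbon and the lost conjugation would trim that release slightly.

Now you need a convention. The level is ωB97M-V/def2-TZVP//B3LYP-D3(BJ)/def2-SVP in the gas phase, the energies are given in electronic energy and a barrier is counted from the reactant at its lowest located minimum, unless something else is named. The calculation gives a 27.4 kcal/mol barrier in electronic energy above the reactant at its lowest located minimum at ωB97M-V/def2-TZVP//B3LYP-D3(BJ)/def2-SVP in the gas phase. The blind forecast of 26.0 kcal/mol for the barrier in electronic energy above the reactant at its lowest located minimum at ωB97M-V/def2-TZVP//B3LYP-D3(BJ)/def2-SVP in the gas phase proved 1.4 kcal/mol too low, which counts as a hit.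

Now climb through the kinds of energy. Next comes a 28.3 kcal/mol barrier in electronic energy with zero-point energy above the reactant at its lowest located minimum at ωB97M-V/def2-TZVP//B3LYP-D3(BJ)/def2-SVP in the gas phase. Enthalpy brings a 26.9 kcal/mol barrier in enthalpy above the reactant at its lowest located minimum at ωB97M-V/def2-TZVP//B3LYP-D3(BJ)/def2-SVP in the gas phase. The free energy of activation is the gap in free energy between the reactant and the transition state. The harmonic treatment yields a 31.6 kcal/mol barrier in free energy (harmonic, 1 atm) above the reactant at its lowest located minimum at ωB97M-V/def2-TZVP//B3LYP-D3(BJ)/def2-SVP in the gas phase. The low modes after Grimme yield a 30.4 kcal/mol barrier in free energy (low modes after Grimme, 1 atm) above the reactant at its lowest located minimum at ωB97M-V/def2-TZVP//B3LYP-D3(BJ)/def2-SVP in the gas phase. With the molar standard state you read a 30.4 kcal/mol barrier in free energy (low modes after Grimme, 1 M) above the reactant at its lowest located minimum at ωB97M-V/def2-TZVP//B3LYP-D3(BJ)/def2-SVP in the gas phase.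

What if you keep the geometries and change the level? On the geometries optimised at B3LYP-D3(BJ)/def2-SVP, the saddle point's and those of the minima on both sides, the barrier in electronic energy above the reactant at its lowest located minimum in the gas phase comes to 23.4 kcal/mol at B3LYP-D3(BJ)/def2-SVP, 22.6 kcal/mol at B3LYP-D3(BJ)/6-31G(d), 27.8 kcal/mol at ωB97X-D/6-311+G(d,p), 26.7 kcal/mol at ωB97X-D/def2-SVP and 27.4 kcal/mol at ωB97M-V/def2-TZVP. And the shifts? Going from B3LYP-D3(BJ)/def2-SVP to B3LYP-D3(BJ)/6-31G(d)//B3LYP-D3(BJ)/def2-SVP, in electronic energy in the gas phase, moves the barrier, counted from the reactant at its lowest located minimum, by 0.8 kcal/mol: the two values count as about the same. Going from B3LYP-D3(BJ)/def2-SVP to ωB97X-D/def2-SVP//B3LYP-D3(BJ)/def2-SVP, in electronic energy in the gas phase, raises the barrier, counted from the reactant at its lowest located minimum, by 3.3 kcal/mol. Going from B3LYP-D3(BJ)/def2-SVP to ωB97X-D/6-311+G(d,p)//B3LYP-D3(BJ)/def2-SVP, in electronic energy in the gas phase, raises the barrier, counted from the reactant at its lowest located minimum, by 4.4 kcal/mol.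

What does a continuum solvent do? At B3LYP-D3(BJ)/def2-SVP, in electronic energy, a conductor-like polarizable continuum model of acetonitrile in place of the gas phase moves the barrier, counted from the reactant at its lowest located minimum, by 0.1 kcal/mol: the two values count as about the same, and at B3LYP-D3(BJ)/def2-SVP, in electronic energy, the SMD (solvation model based on density) continuum model of acetonitrile in place of the gas phase moves the barrier, counted from the reactant at its lowest located minimum, by 0.0 kcal/mol: the two values count as about the same. At B3LYP-D3(BJ)/def2-SVP, in electronic energy, a conductor-like polarizable continuum model of toluene in place of the gas phase moves the barrier, counted from the reactant at its lowest located minimum, by 0.0 kcal/mol: the two values count as about the same, and at B3LYP-D3(BJ)/def2-SVP, in electronic energy, the SMD (solvation model based on density) continuum model of toluene in place of the gas phase moves the barrier, counted from the reactant at its lowest located minimum, by 0.1 kcal/mol: the two values count as about the same.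

Where does the step lead? The path shows a reaction energy of -32.4 kcal/mol in electronic energy between the minima at the two ends of the path at B3LYP-D3(BJ)/def2-SVP in the gas phase. The step has a reaction energy of -36.5 kcal/mol in electronic energy between the minima at the two ends of the path at ωB97M-V/def2-TZVP//B3LYP-D3(BJ)/def2-SVP in the gas phase. You also find a reaction energy of -32.3 kcal/mol in electronic energy between the reactant and the product, each at its lowest located minimum at ωB97M-V/def2-TZVP//B3LYP-D3(BJ)/def2-SVP in the gas phase. The blind forecast of -36.0 kcal/mol for the reaction energy in electronic energy between the reactant and the product, each at its lowest located minimum at ωB97M-V/def2-TZVP//B3LYP-D3(BJ)/def2-SVP in the gas phase proved 3.7 kcal/mol too low.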